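Read the ring first. Both members are six-membered rings: `C[C:8]1=[C:7](F)[CH2:1][N:4]=[N:9][CH2:2]1` for the fluoro member and `C[C:8]1=[C:7]([Si](C)(C)C)[CH2:1][N:4]=[N:9][CH2:2]1` for the trimethylsilyl member. N4 and N9 share a double bond, and each carries a methylene carbon, C1 on N4 and C2 on N9. The other two ring atoms, C7 and C8, share the ring's carbon-carbon double bond, and C8 carries a methyl group in both members. The one change sits on C7: a fluoro group in one member, a trimethylsilyl group in the other. C7 is bonded to C1, and C1 is one of the two carbons that must lose nitrogen. In the same step C1-N4 and C2-N9 break, N4 and N9 leave as a nitrogen molecule, and C1-C7 and C8-C2 rise to double bonds while C7-C8 drops to a single bond, giving a diene.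

From the structures one would expect the large trimethylsilyl group to press on the methyl group on C8, and ring opening should relieve that. Silicon should also support C1 as that carbon gives up N4. The small fluoro group should instead drain electron density from C1 and offer no such relief. The forecaster expected the trimethylsilyl member to give up nitrogen more easily than the fluoro member, and it guessed a size for the gap.

The level is ωB97M-V/def2-TZVP//B3LYP-D3(BJ)/def2-SVP in the gas phase and the energies are given in electronic energy, unless something else is named; a barrier is counted from the reactant at its lowest located minimum. The blind forecast that the trimethylsilyl member would have the lower barrier does not hold: the barrier in electronic energy above the reactant at its lowest located minimum at ωB97M-V/def2-TZVP//B3LYP-D3(BJ)/def2-SVP in the gas phase for the trimethylsilyl member, 15.2 kcal/mol, is higher than that for the fluoro member, 13.7 kcal/mol. Between the two members, the barrier in electronic energy above the reactant at its lowest located minimum at ωB97M-V/def2-TZVP//B3LYP-D3(BJ)/def2-SVP in the gas phase of the trimethylsilyl member lies 1.5 kcal/mol above that of the fluoro member. The blind forecast of 2.5 kcal/mol for the gap by which the trimethylsilyl member would lie below the other, both barriers taken in electronic energy above the reactant at its lowest located minimum at ωB97M-V/def2-TZVP//B3LYP-D3(BJ)/def2-SVP in the gas phase, came out 4.0 kcal/mol too large. A second pair of barriers sits beside these: the barrier in electronic energy above the reactant at its lowest located minimum at B3LYP-D3(BJ)/def2-SVP in the gas phase for the trimethylsilyl member, 12.1 kcal/mol, is higher than that for the fluoro member, 10.7 kcal/mol.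

Now to the transition states themselves. By bond order is meant the Wiberg bond order in the IAO basis, by charge the IAO charge, at B3LYP-D3(BJ)/def2-SVP. Start at C1-N4 and the two nitrogens, the part of the ring beside the changed group. The two members are about the same in the share of its change in bond order that C1-N4 has made, the charge on N9 and the charge on N4, all at the transition state. The other breaking bond, C2-N9, hangs on the side of the ring that carries the methyl group. The share of its change in bond order that C2-N9 has made at the transition state of the fluoro member, 37%, is smaller than that at the transition state of the trimethylsilyl member, 43%. Within each member the two carbon-nitrogen bonds can be set against each other. At the transition state of the fluoro member, C1-N4 and C2-N9 are about equally far along; at the transition state of the trimethylsilyl member, C2-N9 and C1-N4 are about equally far along.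

Where the step ends is the next question. The reaction energy in electronic energy between the separate, relaxed molecules of the two sides at ωB97M-V/def2-TZVP//B3LYP-D3(BJ)/def2-SVP in the gas phase for the fluoro member, -38.9 kcal/mol, is lower than that for the trimethylsilyl member, -33.5 kcal/mol.

Back at the transition state, the two carbons C1 and C2 remain to look at. At C2 the fluoro member shows -0.21 e on C2 at the transition state of the fluoro member, and the trimethylsilyl member shows -0.23 e on C2 at the transition state of the trimethylsilyl member. At C1, the charge on C1 at the transition state of the trimethylsilyl member, -0.20 e, is more positive than that at the transition state of the fluoro member, -0.26 e.

Does the charge on C1 at the transition state go along with the barrier here?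

In this pair the lower barrier in electronic energy above the reactant at its lowest located minimum at ωB97M-V/def2-TZVP//B3LYP-D3(BJ)/def2-SVP in the gas phase goes with the more negative charge on C1 at the transition state.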